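Question: what separates the para path from the meta path when `C=CC(=C)C1CC1` and `C=C(C#N)C#N` join to a six-membered ring?

The answer starts from the groups on and next to the reacting atoms. In the diene `C1CC1[C:4]([CH:7]=[CH2:5])=[CH2:9]` the cyclopropyl group sits on the internal carbon C4. C4 is double-bonded to the methylene end C9, C7 is double-bonded to the methylene end C5, and a single bond joins C4 to C7. In the dienophile `N#C[C:8](C#N)=[CH2:3]` both cyano groups sit on C8, which is double-bonded to the methylene end C3. C3 carries no group but its two hydrogens.

The two molecules can meet in two ways, and each way makes two new bonds. On the para path, `C1CC1[C:4]([CH:7]=[CH2:5])=[CH2:9].N#C[C:8](C#N)=[CH2:3]>>N#C[C:8]1(C#N)[CH2:5][CH:7]=[C:4](C2CC2)[CH2:9][CH2:3]1`, C5-C8 forms and C9-C3 forms. On the meta path, `C1CC1[C:4]([CH:7]=[CH2:5])=[CH2:9].N#C[C:8](C#N)=[CH2:3]>>N#C[C:8]1(C#N)[CH2:9][C:4](C2CC2)=[CH:7][CH2:5][CH2:3]1`, C5-C3 forms and C9-C8 forms. The para product `N#C[C:8]1(C#N)[CH2:5][CH:7]=[C:4](C2CC2)[CH2:9][CH2:3]1` is a six-membered ring with two ring atoms between the cyclopropyl carbon C4 and the dicyano carbon C8 on either side. The meta product `N#C[C:8]1(C#N)[CH2:3][CH2:5][CH:7]=[C:4](C2CC2)[CH2:9]1` is a six-membered ring with C9 alone between C4 and C8 on one side. On both paths C7-C4 rises to a double bond, and C5-C7, C4-C9 and C8-C3 each drop to a single bond. At the transition state of each path the reacting atoms form a ring of six atoms.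

The forecaster reasoned that the two cyano groups would make C3 the electrophilic end of the dienophile. It thought that the cyclopropyl group would act as a donor and enlarge the electron density at C9 relative to C5. Pairing C3 with C9 would then give the better overlap and would place the developing positive charge on C4 beside the cyclopropyl group. On the meta path that charge would develop at a carbon without the donor, and C8 with its cyano groups would have to approach C9 right next to the cyclopropyl group. The forecaster judged that the internal position of the substituent would temper the electronic bias. The forecaster expected that the para path would have the lower barrier.

Energies are given in electronic energy at ωB97M-V/def2-TZVP//B3LYP-D3(BJ)/def2-SVP in the gas phase and a barrier is counted from the separated molecules, unless something else is named. For the order of the two barriers, the blind forecast that the para path would have the lower barrier holds: the barrier in electronic energy above the separated molecules at ωB97M-V/def2-TZVP//B3LYP-D3(BJ)/def2-SVP in the gas phase on the meta path, 12.9 kcal/mol, is higher than that on the para path, 9.6 kcal/mol. The blind forecast of 2.0 kcal/mol for the gap by which the para path would lie below the other, both barriers taken in electronic energy above the separated molecules at ωB97M-V/def2-TZVP//B3LYP-D3(BJ)/def2-SVP in the gas phase, came out 1.3 kcal/mol too small, which counts as a hit. The para path is favoured over the meta path, of the paths computed: the barrier in electronic energy above the separated molecules at ωB97M-V/def2-TZVP//B3LYP-D3(BJ)/def2-SVP in the gas phase of the meta path lies 3.3 kcal/mol above that of the para path. Turning to the products, the reaction energy in electronic energy between the separate, relaxed molecules of the two sides at ωB97M-V/def2-TZVP//B3LYP-D3(BJ)/def2-SVP in the gas phase on the para path, -49.4 kcal/mol, and that on the meta path, -49.2 kcal/mol, are about the same.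

What remains is the comparison of the two transition states. The charges are IAO charges and the bond orders are of Wiberg's kind, in the IAO basis, at B3LYP-D3(BJ)/def2-SVP. The transition state is early in both paths. For the new bonds, the mean share of their change in bond order that the two forming bonds have made at the para transition state, 30%, and that at the meta transition state, 34%, are about the same. Of the pair on the para path, C9-C3 is further along than C5-C8 at the para transition state. The meta path has its own pair: at the meta transition state, C5-C3 is further along than C9-C8. For the balance between the two new bonds, the synchronicity at the meta transition state, 0.58, is larger than that at the para transition state, 0.40.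

Among the four reacting carbons, the charge on C9 at the meta transition state, -0.23 e, is more positive than that at the para transition state, -0.26 e. The para transition state also carries a charge of -0.22 e on C5 at the para transition state, a charge of -0.14 e on C8 and a charge of -0.20 e on C3. The meta transition state has a charge of -0.24 e on C5 at the meta transition state, a charge of -0.22 e on C3 and a charge of -0.11 e on C8.

For a second pair of barriers, the barrier in electronic energy above the separated molecules at B3LYP-D3(BJ)/def2-SVP in the gas phase on the para path, 1.9 kcal/mol, is lower than that on the meta path, 5.6 kcal/mol.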